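We start with the ring of reacting atoms at the saddle point, five atoms taken from the step as drawn, `C[Si](C)(C)[CH:6]=[N+:9]=[N-:7].c1coc([C:8]#[CH:3])n1>>C[Si](C)(C)[C@@H:6]1[N:9]=[N:7][CH:3]=[C:8]1c1ncco1`: C6, N9, N7, C3 and C8. On the board, C6 carries a hydrogen and the trimethylsilyl group and is the carbon end of the diazo unit, with N9 in the middle and N7 at the terminus. C8 is the alkyne carbon that bears the oxazole ring, and C3 is the alkyne carbon that carries a hydrogen. Two bonds form, C6-C8 and N7-C3. C6-N9 drops to a single bond, and C8-C3 is drawn triple on the left and double on the right.

As drawn, from left to right, this step is a 1,3-dipolar cycloaddition of a diazo compound to an alkyne.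

We locate the saddle point and the minima on both sides at B3LYP-D3(BJ)/def2-SVP in the gas phase, and we keep those geometries. Every other level on our board is a single point on them. What does PBE0-D3(BJ)/def2-SVP do to the barrier? What does ωB97X-D/def2-SVP do, and what does ωB97X-D/def2-TZVP do?

One convention goes up on the board before any number. Unless something else is named, an energy here is an electronic energy at B3LYP-D3(BJ)/def2-SVP in the gas phase and a barrier is counted from the separated molecules.

We take one functional after another, then one basis set after another, and we write the shifts down ahead of the barriers. Our opening line is this: from B3LYP-D3(BJ)/def2-SVP to PBE0-D3(BJ)/def2-SVP//B3LYP-D3(BJ)/def2-SVP the barrier, counted from the separated molecules, moves by 0.6 kcal/mol: the two values count as about the same; both barriers are in electronic energy in the gas phase. On the next line, from B3LYP-D3(BJ)/def2-SVP to ωB97X-D/def2-SVP//B3LYP-D3(BJ)/def2-SVP the barrier, counted from the separated molecules, rises by 3.1 kcal/mol; both barriers are in electronic energy in the gas phase. On the closing line, from B3LYP-D3(BJ)/def2-SVP to ωB97X-D/def2-TZVP//B3LYP-D3(BJ)/def2-SVP the barrier, counted from the separated molecules, rises by 6.4 kcal/mol; both barriers are in electronic energy in the gas phase.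

Now we write the barriers themselves, in the same order. The geometry's own level gives a barrier of 9.1 kcal/mol in electronic energy above the separated molecules at B3LYP-D3(BJ)/def2-SVP in the gas phase. Beneath it we have a barrier of 8.5 kcal/mol in electronic energy above the separated molecules at PBE0-D3(BJ)/def2-SVP//B3LYP-D3(BJ)/def2-SVP in the gas phase. The third line carries a barrier of 12.2 kcal/mol in electronic energy above the separated molecules at ωB97X-D/def2-SVP//B3LYP-D3(BJ)/def2-SVP in the gas phase. The fourth line carries a barrier of 15.5 kcal/mol in electronic energy above the separated molecules at ωB97X-D/def2-TZVP//B3LYP-D3(BJ)/def2-SVP in the gas phase.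

What about the two sides of the step, the ring product `C[Si](C)(C)[C@@H]1N=NC=C1c1ncco1` against its two reactants? We keep the same order of levels. We begin with a reaction energy of -62.3 kcal/mol in electronic energy between the separate, relaxed molecules of the two sides at B3LYP-D3(BJ)/def2-SVP in the gas phase. Beneath it stands a reaction energy of -71.7 kcal/mol in electronic energy between the separate, relaxed molecules of the two sides at PBE0-D3(BJ)/def2-SVP//B3LYP-D3(BJ)/def2-SVP in the gas phase. Next comes a reaction energy of -67.7 kcal/mol in electronic energy between the separate, relaxed molecules of the two sides at ωB97X-D/def2-SVP//B3LYP-D3(BJ)/def2-SVP in the gas phase. Our column closes with a reaction energy of -61.2 kcal/mol in electronic energy between the separate, relaxed molecules of the two sides at ωB97X-D/def2-TZVP//B3LYP-D3(BJ)/def2-SVP in the gas phase.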